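The structures of `C[C:6]#[N+:5][CH2-:3].C[C:9]#[C:2]c1ccco1>>C[C:6]1=[N:5][CH2:3][C:2](c2ccco2)=[C:9]1C` show at once which groups stand at the reacting atoms. On one side, C3 is a methylene end with a formal negative charge, bonded to N5, which carries a formal positive charge; N5 is bonded in turn to C6, which bears a methyl group. On the other side, C9 bears a methyl group and C2 a furan ring, and these two carbons share a triple bond. As drawn, from left to right, this step is a 1,3-dipolar cycloaddition of a nitrile ylide to an alkyne. Two bonds form, C6-C9 and C3-C2. The product as drawn is a five-membered ring that carries two methyl groups and the furan ring.

The forecaster reasoned that nitrile ylides were among the most reactive dipoles, with a small gap between their frontier orbitals. It reasoned that such dipoles should add to unactivated multiple bonds with low barriers. The forecaster thought that the furan ring would polarise the alkyne and lower its acceptor orbital. The forecaster expected the two substituents on the alkyne to add some cost, and it thought that this would put the barrier somewhat above the smallest values for the class. The forecaster also expected a strongly negative reaction energy, and it reasoned that high-energy pi bonds would give way to single bonds as the formal charges were quenched. It thought that the product ring would gain no extra stabilisation.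

The height of the barrier is the first question that the calculation can answer. What follows is electronic energy at ωB97M-V/def2-TZVP on geometries from B3LYP-D3(BJ)/def2-SVP in the gas phase wherever nothing else is named, with each barrier counted from the separated molecules. For this saddle point the calculation finds an 8.0 kcal/mol barrier in electronic energy above the separated molecules at ωB97M-V/def2-TZVP//B3LYP-D3(BJ)/def2-SVP in the gas phase. The blind forecast of 9.5 kcal/mol for the barrier in electronic energy above the separated molecules at ωB97M-V/def2-TZVP//B3LYP-D3(BJ)/def2-SVP in the gas phase came out 1.5 kcal/mol too high, which counts as a hit.

The same geometries can be taken through other levels of theory. The barrier in electronic energy above the separated molecules in the gas phase, always with the saddle point and the minima on both sides as optimised at B3LYP-D3(BJ)/def2-SVP, comes to 5.2 kcal/mol at B3LYP-D3(BJ)/def2-SVP, 10.5 kcal/mol at B3LYP/6-31G(d), 5.3 kcal/mol at M06-2X/6-31G(d), 8.5 kcal/mol at ωB97X-D/6-311+G(d,p) and 8.0 kcal/mol at ωB97M-V/def2-TZVP. Each of these can then be set against the level of the geometries themselves. Taken one at a time, set against B3LYP-D3(BJ)/def2-SVP, B3LYP/6-31G(d)//B3LYP-D3(BJ)/def2-SVP raises the barrier, counted from the separated molecules, by 5.3 kcal/mol, both in electronic energy in the gas phase. Next, set against B3LYP-D3(BJ)/def2-SVP, M06-2X/6-31G(d)//B3LYP-D3(BJ)/def2-SVP moves the barrier, counted from the separated molecules, by 0.1 kcal/mol, which counts as about the same, both in electronic energy in the gas phase. Then, set against B3LYP-D3(BJ)/def2-SVP, ωB97X-D/6-311+G(d,p)//B3LYP-D3(BJ)/def2-SVP raises the barrier, counted from the separated molecules, by 3.3 kcal/mol, both in electronic energy in the gas phase.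

The medium is the last thing that the calculation varies. Going from the gas phase to a conductor-like polarizable continuum model of acetonitrile at B3LYP-D3(BJ)/def2-SVP, in electronic energy, raises the barrier, counted from the separated molecules, by 1.8 kcal/mol, and going from the gas phase to the SMD (solvation model based on density) continuum model of acetonitrile at B3LYP-D3(BJ)/def2-SVP, in electronic energy, raises the barrier, counted from the separated molecules, by 2.1 kcal/mol. Likewise, going from the gas phase to a conductor-like polarizable continuum model of toluene at B3LYP-D3(BJ)/def2-SVP, in electronic energy, moves the barrier, counted from the separated molecules, by 1.0 kcal/mol, which counts as about the same, and going from the gas phase to the SMD (solvation model based on density) continuum model of toluene at B3LYP-D3(BJ)/def2-SVP, in electronic energy, raises the barrier, counted from the separated molecules, by 1.9 kcal/mol.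

What remains is where the step leads. The step ends with a reaction energy in electronic energy between the minima at the two ends of the path at ωB97M-V/def2-TZVP//B3LYP-D3(BJ)/def2-SVP in the gas phase that comes to -93.7 kcal/mol. It also has a reaction energy in electronic energy between the minima at the two ends of the path at B3LYP-D3(BJ)/def2-SVP in the gas phase that comes to -88.1 kcal/mol. The two sides show a reaction energy in electronic energy between the separate, relaxed molecules of the two sides at ωB97M-V/def2-TZVP//B3LYP-D3(BJ)/def2-SVP in the gas phase that comes to -97.9 kcal/mol. The blind forecast of -68.0 kcal/mol for the reaction energy in electronic energy between the separate, relaxed molecules of the two sides at ωB97M-V/def2-TZVP//B3LYP-D3(BJ)/def2-SVP in the gas phase came out 29.9 kcal/mol too high.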